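Look at `CC(=O)[C:2]#[N+:6][O-:9].COC[C:3]#[N:4]>>COC[c:3]1[o:9][n:6][c:2](C(C)=O)[n:4]1` and name, by their atom labels, the bonds that have to be made and broken. As drawn, from left to right, this step is a 1,3-dipolar cycloaddition of a nitrile oxide to a nitrile. What do you have on the left? There are two molecules: acetyl nitrile oxide, `CC(=O)[C:2]#[N+:6][O-:9]`, and methoxyacetonitrile, `COC[C:3]#[N:4]`. In the nitrile oxide, C2 carries the acetyl group and is triply bonded to N6. N6 has a formal positive charge, and O9, bonded to N6, has a formal negative charge. In the nitrile, C3 carries a methoxymethyl group and is triply bonded to N4, which has no other partner. And on the right? You find one molecule, `COC[c:3]1[n:4][c:2](C(C)=O)[n:6][o:9]1`, which carries no formal charges. Its five-membered ring joins the three atoms C2, N6 and O9 of the nitrile oxide to the two atoms C3 and N4 of the nitrile. With one oxygen and two nitrogens in the ring, this is an oxadiazole. Which bonds are new? There are two: C2-N4 forms, and O9-C3 forms. Which bonds are gone? None, as no atom leaves its partner. C2-N6 and N4-C3, each triple on the left, are drawn as ring bonds on the right.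

Both levels are run on one set of geometries, from B3LYP-D3(BJ)/def2-SVP; each reaction energy is taken between the separate, relaxed molecules of the two sides; electronic energies in the gas phase are used throughout. The reaction energy of this step is -49.5 kcal/mol at B3LYP/def2-SVP, -54.0 kcal/mol at B3LYP-D3(BJ)/def2-SVP: the reaction energy shifts by -4.5 kcal/mol. In this class, with 66 steps counted, the median shift is -4.4 kcal/mol, with eight of ten between -5.0 kcal/mol and -3.7 kcal/mol; among those counted, this step lies inside that span. Given a further step of the class, its reaction energy at B3LYP/def2-SVP less 4.4 kcal/mol stands for the one at B3LYP-D3(BJ)/def2-SVP, allowing 0.7 kcal/mol, as far as that span reaches from the median; such a margin covers the move from one level to the other and says nothing of the error left at the second. On this step: -49.5 kcal/mol less 4.4 kcal/mol gives -53.9 kcal/mol; at B3LYP-D3(BJ)/def2-SVP the calculation gives -54.0 kcal/mol; the two values lie 0.1 kcal/mol apart, inside the margin.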